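`C1COC(/[CH:1]=[S+:5]/[O-:3])O1.CC(C)(C)[C:9]#[CH:2]`

Five atoms make up the ring in which the bonds change: C1, S5 and O3 from one molecule, C2 and C9 from the other. The reaction as drawn is `C1COC(/[CH:1]=[S+:5]/[O-:3])O1.CC(C)(C)[C:9]#[CH:2]>>CC(C)(C)[C:9]1=[CH:2][O:3][S:5][C@@H:1]1C1OCCO1`.

On the left, C1 is a carbon with one hydrogen, double-bonded to S5 and joined to a five-membered ring with two oxygen atoms. S5 carries a formal positive charge and O3, bonded to it, a formal negative charge. In the second molecule, C2 is the terminal alkyne carbon with its hydrogen, and C9 is the alkyne carbon that bears the tert-butyl group. The step drawn here, read from left to right, is a 1,3-dipolar cycloaddition of a sulfine (a thiocarbonyl oxide) to an alkyne.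

Read across the arrow, two bonds form, C1-C9 and O3-C2. C1-S5, a double bond as drawn, drops to a single bond. C9-C2, a triple bond as drawn, stands as a double bond on the right. S5 stays joined to C1 and to O3 in the drawn product, and C9, C2, O3, S5 and C1 close a ring of five atoms, which carries the two-oxygen ring on C1 and the tert-butyl group on C9.

To follow these atoms along the path, two conventions come in. The level is B3LYP-D3(BJ)/def2-SVP in the gas phase and the energies are given in electronic energy, unless something else is named; a barrier is counted from the complex of the two partners. By bond order is meant the Wiberg bond order in the IAO basis, by charge the IAO charge. How far apart do C1 and C9 stand, and O3 and C2, at a point on the way up to the saddle point? At 24% of the stretch of the path in which the bonds change the electronic energy at B3LYP-D3(BJ)/def2-SVP in the gas phase is 17.9 kcal/mol above the complex of the two partners, with C1-C9 at 2.51 Å (bond order 0.15), O3-C2 at 2.27 Å (0.16).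

Where does the transition state lie? The transition state lies at 41% of the stretch of the path in which the bonds change. Judged by how far the bond changes have come, the transition state is early.

How high is the barrier? The calculation gives a barrier of 21.2 kcal/mol in electronic energy above the complex of the two partners at B3LYP-D3(BJ)/def2-SVP in the gas phase. Beside it stands a barrier of 29.9 kcal/mol in electronic energy above the complex of the two partners at ωB97M-V/def2-TZVP//B3LYP-D3(BJ)/def2-SVP in the gas phase. The path runs in one stage.

Beyond the saddle point, the same four atoms come into view again. What separates C1 from C9 and O3 from C2 there? At 76% of the stretch of the path in which the bonds change the electronic energy at B3LYP-D3(BJ)/def2-SVP in the gas phase is 6.4 kcal/mol below the complex of the two partners, with C1-C9 at 1.96 Å (bond order 0.80), O3-C2 at 1.62 Å (0.87). At 76% of that stretch the path is not yet at its end: the energy there lies 52.3 kcal/mol above the minimum at the product end of the path. For the whole step the calculation finds a reaction energy of -58.7 kcal/mol in electronic energy between the minima at the two ends of the path at B3LYP-D3(BJ)/def2-SVP in the gas phase. A basis as small as def2-SVP describes oxidised sulfur poorly. With the geometries unchanged, a better level, ωB97M-V/def2-TZVP, gives this step a reaction energy of -48.2 kcal/mol.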